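`N#C[C:9]#[N+:5][O-:2].C/[CH:4]=[CH:1]\Cl`

The ring where the bonds change has five atoms: C9, N5, O2, C4 and C1, in that order around. Three of them come from one molecule and two from the other.

The cyano-bearing molecule, `N#C[C:9]#[N+:5][O-:2]`, is a neutral chain: a cyano group on C9, C9 triple-bonded to N5, and N5 singly bonded to O2. N5 carries a formal plus charge and O2 a formal minus charge. C9 has no hydrogen, and its one substituent is the cyano group, whose carbon lies outside the reacting ring. The triple bond inside that cyano group is drawn the same on both sides of the reaction.

The other molecule, `C/[CH:4]=[CH:1]\Cl`, is an alkene whose double bond joins C4 and C1. C4 bears a methyl group and one hydrogen, C1 bears a chlorine and one hydrogen, and methyl and chlorine stand cis across the double bond as drawn.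

Two new bonds form in this step: C9-C1 at one end of the alkene and O2-C4 at the other. The cyano-bearing carbon therefore ends up on the chlorine-bearing carbon, and the oxygen on the methyl-bearing carbon. C9-N5 drops from a triple to a double bond, and C1-C4 drops to a single bond. The formal charges on N5 and O2 are gone in the drawn product.

That product, `C[C@@H:4]1[O:2][N:5]=[C:9](C#N)[C@@H:1]1Cl`, is a neutral five-membered ring with oxygen and nitrogen as neighbours. The cyano group stays on C9, the chlorine on C1 and the methyl group on C4, and C1 and C4 each keep their hydrogen. Both are stereocentres as drawn.

For this reaction's class there is a card, counted over 43 reactions that we computed ourselves; as drawn, each is a 1,3-dipolar cycloaddition of a nitrile oxide to an alkene, and each has a path that joins its two ends; all of them pair a nitrile oxide with a (Z)-1,2-disubstituted alkene, and vary in the group on the nitrile oxide's carbon and in the (Z) group across the double bond from the methyl group. A barrier counts from the separated molecules; all energies are electronic, at ωB97M-V/def2-TZVP//B3LYP-D3(BJ)/def2-SVP in the gas phase. From 7.0 kcal/mol to 14.9 kcal/mol run the middle eight tenths of the card's barriers; the median of all is 10.3 kcal/mol. The card's test on itself: each member is left out in turn and given the median of the others; the mean absolute error is 2.7 kcal/mol, and 37% of the estimates lie within two kcal/mol. Left out in its turn, this reaction is given 10.2 kcal/mol. Calculated, the barrier is 14.9 kcal/mol. Among the card's barriers this one lies at the upper edge of the span that holds eight of ten. The estimate came out 4.7 kcal/mol too low, a miss larger than the card's mean error of 2.7 kcal/mol. At the saddle point, C9-C1 measures 2.18 Å to 2.34 Å in eight of ten of the card's reactions, 2.25 Å by the card's estimate and 2.21 Å in the calculation; O2-C4 measures 2.32 Å to 2.65 Å in eight of ten of the card's reactions, 2.48 Å by the card's estimate and 2.35 Å in the calculation. As judged by how far its bonds have changed, the saddle point is early.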